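`CCOc1cc[c:1](-[c:4]2[n:5][o:6][c:9](=O)[o:2]2)cc1`

The bonds to be made and broken run among the labelled atoms C1, C4, N5, O6, C9 and O2 of this reaction: `CCOc1cc[c:1](-[c:4]2[n:5][o:6][c:9](=O)[o:2]2)cc1>>CCOc1cc[c:1]([N:5]=[C:4]=[O:2])cc1.O=[C:9]=[O:6]`. The step drawn here, read from left to right, is a loss of carbon dioxide from a dioxazolone to an isocyanate (the Lossen type).

One bond has to be made: C1-N5 forms. Three have to be broken: C1-C4, N5-O6 and C9-O2 are lost. The starting molecule, `CCOc1cc[c:1](-[c:4]2[n:5][o:6][c:9](=O)[o:2]2)cc1`, carries a five-membered ring of two carbons, two oxygens and one nitrogen. Going round that ring, the atoms are C4, N5, O6, C9 and O2, and O2 closes back onto C4. C4 has a double bond to N5 and a single bond to O2, and its third partner is C1 of the aryl group. N5 is singly bonded to O6. C9 is a carbonyl carbon: it bears an unlabelled oxygen as a double bond outside the ring and is singly bonded to O6 and O2. The aryl group is a benzene ring with an ethoxy group para to C1, and none of the reacting atoms carries a hydrogen.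

Two molecules stand on the right. The isocyanate `CCOc1cc[c:1]([N:5]=[C:4]=[O:2])cc1` has C1 on N5, with C4 between N5 and O2 and a double bond on each side of C4. The other product is carbon dioxide, `O=[C:9]=[O:6]`, made of C9, O6 and the unlabelled oxygen. C1 passes from C4 to N5. C4-O2 rises to a double bond, and O6-C9 rises to a double bond.

Only the level of the energy changes: the geometries are those of B3LYP-D3(BJ)/def2-SVP; by reaction energy is meant the difference between the separate, relaxed molecules of the two sides; all energies are electronic energies in the gas phase. This step's reaction energy is -39.6 kcal/mol at B3LYP-D3(BJ)/def2-SVP and -36.9 kcal/mol at ωB97M-V/def2-TZVP; the shift is +2.7 kcal/mol. For this class (256 counted steps), the median shift is +3.1 kcal/mol, with eight of ten between +2.8 kcal/mol and +3.5 kcal/mol; this step, one of those counted, lies under that span. As to a further step of the class, add 3.1 kcal/mol to its reaction energy at B3LYP-D3(BJ)/def2-SVP to estimate the one at ωB97M-V/def2-TZVP, with a margin of 0.4 kcal/mol, as far as that span reaches from the median; such a margin covers the move from one level to the other and says nothing of the error left at the second. Applied to this step, the rule turns -39.6 kcal/mol into -36.5 kcal/mol (plus 3.1 kcal/mol); the calculation at ωB97M-V/def2-TZVP has -36.9 kcal/mol, a gap of 0.4 kcal/mol, inside the margin; since the margin is the span's longer side, a step beyond the end nearer the median can still lie inside it.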